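`Fc1ccc([C@H:8]2[CH:2]=[CH:3][O:1]2)cc1>>Fc1ccc(/[CH:8]=[CH:2]/[CH:3]=[O:1])cc1`

`C[Si](C)(C)[C@H:8]1[CH:2]=[CH:3][O:1]1>>C[Si](C)(C)/[CH:8]=[CH:2]/[CH:3]=[O:1]`

One class holds both reactions shown: taken from left to right as drawn, either one is a four-electron ring opening of a 2H-oxete.

The single change between the two structures is the group on C8: a 4-fluorophenyl group in the 4-fluorophenyl member, a trimethylsilyl group in the trimethylsilyl member. On the left-hand side of each reaction stands a four-membered ring of O1, C3, C2 and C8, with a double bond between C3 and C2; C8 is the ring's saturated carbon and carries one hydrogen beside the group. On the right-hand side stands an open-chain unsaturated aldehyde, with O1 as the carbonyl oxygen on C3 and C8 as the alkene carbon at the other end of the chain, drawn E. The changes are the same in both members. O1-C8 breaks, which opens the ring. O1-C3 rises to a double bond, C2-C8 rises to a double bond, and C3-C2 drops to a single bond. The varied group sits directly on C8, an atom whose bonds change, on both sides of each reaction: on the left-hand side the ring neighbours of C8 are O1 and C2, and on the right-hand side its chain neighbour is C2. The 4-fluorophenyl group is attached through a ring carbon, and its fluorine stands opposite that carbon on the six-membered ring. The trimethylsilyl group is attached through silicon.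

A reaction energy is, for both members, the difference between the reactant and the product, each at its lowest located minimum, left-hand side subtracted from right-hand side; the same structures, optimised at B3LYP-D3(BJ)/def2-SVP, are used for both kinds of energy, and the harmonic frequencies come from that level; the four reaction energies are computed at B3LYP-D3(BJ)/def2-SVP for the gas phase; two reaction energies within 1.0 kcal/mol of each other are too close to call; otherwise the more negative one is named as the lower; in the zero-point-corrected energy each molecule's electronic energy is raised by the zero-point energy of its harmonic vibrations. The 4-fluorophenyl member has a reaction energy of -34.2 kcal/mol in electronic energy, the trimethylsilyl member one of -30.5 kcal/mol: the 4-fluorophenyl member is lower in reaction energy by 3.7 kcal/mol. The 4-fluorophenyl member's reaction energy in the zero-point-corrected energy amounts to -34.6 kcal/mol, the trimethylsilyl member's to -30.9 kcal/mol, so that the 4-fluorophenyl member lies 3.7 kcal/mol lower. Run the trimethylsilyl member's reaction forwards and the 4-fluorophenyl member's backwards, on paper: the energy of that exchange is the trimethylsilyl member's reaction energy less the 4-fluorophenyl member's. As the kind of energy changes, the 4-fluorophenyl member's reaction energy shifts by -0.4 kcal/mol, the trimethylsilyl member's by -0.4 kcal/mol; the difference is +3.7 kcal/mol both times: unchanged to the tenth. Within the class (367 counted pairs from 263 reactions), signs aside, the median is 0.5 kcal/mol for a reaction energy's shift and 0.1 kcal/mol for a difference's change, and 0.3 kcal/mol bounds the change in eight pairs out of ten; ranking is possible in electronic energy for 302 pairs: in the zero-point-corrected energy the ranking comes out the same in 297, opposite in none, too close to call in 5; this pair was itself counted for the class. For a pair of the class that was not counted, the difference in electronic energy serves as the estimate in the zero-point-corrected energy, to within 0.3 kcal/mol eight times out of ten; of the 302 ranked pairs the ranking survives in 297; one reaction energy alone shifts by 0.5 kcal/mol in the median, at least double the 0.1 kcal/mol of a difference; the counts compare one setting with the other and give no verdict on the harmonic treatment. In this pair the difference is the same to the tenth at both settings, within the rule's 0.3 kcal/mol; the 4-fluorophenyl member stays the lower member, in electronic energy and in the zero-point-corrected energy.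

How often such an estimate holds was counted on some computed cases of the class; for further cases it may hold less often.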